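`C[CH2:4][OH:7].CCC[N:6]=[CH2:5]>>C[CH:4]=[O:7].CCC[NH:6][CH3:5]`

`C[CH2:4][OH:7].CC(C)[N:6]=[CH2:5]>>C[CH:4]=[O:7].CC(C)[NH:6][CH3:5]`

Read from left to right, both reactions drawn here are of one class: each is an uncatalysed transfer of two hydrogens from an alcohol to an imine.

The single change between the two drawings sits on N6: the propyl member carries a straight chain of three carbons there, and the isopropyl member carries three carbons joined through the middle one. This group is bonded directly to N6, an atom that gains a bond to hydrogen, and none of its own bonds is among those that form or break. In both members the alcohol is ethanol, with H4 on C4 and H7 on O7, and the other molecule is an imine whose methylene end, C5, is double-bonded to N6. H4-C4 and O7-H7 break. H4-C5 and H7-N6 form. C4-O7 rises to a double bond, and C5-N6 drops to a single bond. The products are acetaldehyde and a secondary amine, with a new methyl group and the original propyl or isopropyl group on N6.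

Electronic energy and the gas phase apply to every barrier here; no structure is optimised anew for either level: the geometries are those of B3LYP-D3(BJ)/def2-SVP; gaps of 1.0 kcal/mol or less are left uncalled; the zero of both barriers is the separated molecules.

At B3LYP/def2-SVP the barrier is 22.3 kcal/mol for the propyl member and 23.4 kcal/mol for the isopropyl member; the propyl member's is the lower by 1.1 kcal/mol.

The propyl member's barrier stands at 17.3 kcal/mol and the isopropyl member's at 17.3 kcal/mol at B3LYP-D3(BJ)/def2-SVP, alike to the tenth and so too close to call.

Going from B3LYP/def2-SVP to B3LYP-D3(BJ)/def2-SVP, the barrier of the propyl member moves by -5.0 kcal/mol, that of the isopropyl member by -6.1 kcal/mol; taken as the isopropyl member's barrier less the propyl member's, the gap is +1.1 kcal/mol at B3LYP/def2-SVP and 0.0 kcal/mol at B3LYP-D3(BJ)/def2-SVP, a move of 1.1 kcal/mol.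

With 192 pairs of 189 reactions of this class counted, a barrier's move has a median size of 6.5 kcal/mol, a gap's move one of 0.3 kcal/mol, and eight of ten gaps move by no more than 0.9 kcal/mol; taken over the 99 pairs whose gap is called at B3LYP/def2-SVP: the same order at B3LYP-D3(BJ)/def2-SVP in 89, the other order in none, too close to call in 10; this pair is among those counted.

As for a further pair of this class, the gap at B3LYP/def2-SVP carries over to B3LYP-D3(BJ)/def2-SVP as it is, within 0.9 kcal/mol in eight cases of ten; against a gap's 0.3 kcal/mol, a barrier's own median move is 6.5 kcal/mol: twice as much or more; how true either level is lies outside these numbers.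

For this pair the gap's move is 1.1 kcal/mol: beyond the 0.9 kcal/mol that covers eight cases of ten; and the order that is called at B3LYP/def2-SVP cannot be called at B3LYP-D3(BJ)/def2-SVP.

How often such an estimate holds was counted on some computed cases of the class; for further cases it may hold less often.

B3LYP-D3(BJ)/def2-SVP puts the barriers too low: on the same geometries ωB97M-V/def2-TZVP gives 28.7 kcal/mol for the isopropyl member and 28.1 kcal/mol for the propyl member.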